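Seeing `[C@H]1([C@@H](O)[C@H]([C@@H](O1)n1c[c:1]([CH:9]=[CH2:3])c(nc1=O)NC(OCCCCC)=O)O)C.C[CH:4]C>>[c:1]1([CH:9][CH2:3][CH:4](C)C)c(NC(=O)OCCCCC)nc(n(c1)[C@H]1[C@@H]([C@H](O)[C@H](O1)C)O)=O` on the board, the forecaster reasoned that the isopropyl radical should attack through C4 at the methylene carbon C3, the open end of the vinyl group. That attack should leave the unpaired electron on C9, delocalised into the ring much as in a benzylic radical.

The step is an addition of a carbon radical at the methylene end of a vinyl arene.

We read off the drawing that C3-C4 forms and C3-C9 falls to a single bond.

Now let us stay with the forecaster for a moment. The forecaster judged the ring electron-poor and the isopropyl radical fairly nucleophilic, and it expected polar effects to help the addition. It reasoned that a carbon-carbon sigma bond gained at the expense of a pi bond should make the step clearly exothermic. The transition state should therefore be early, with a long forming bond. The forecaster argued that part of the attraction holding the two partners together must be given up at the transition state. It thought that the partners might also lie against the polar ring or the sugar, which would raise the value. It also expected some cost in entropy from drawing the two partners tighter. The forecaster concluded with a figure for the barrier and a figure for C3-C4 at the transition state.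

We note on the board the setting: gas-phase free energy (298 K and 1 atm, low modes after Grimme), with barriers counted from the complex of both partners.

The source of both geometries and energies is the neural network potential OrbMol v2.

How high is the climb? We write down a barrier of 9.7 kcal/mol. The start is one located arrangement of the partners, in one conformer, which need not be the lowest.

The blind forecast of 9.0 kcal/mol for the barrier lay 0.7 kcal/mol too low.

For the step as a whole, we have a reaction energy of -24.4 kcal/mol from the first minimum to the last.

Now the bonds around C9. The vinyl group gives C3-C9 of length 1.33 Å at the path's reactant end, beside C9-C1 at 1.47 Å at the reactant end of the path. Across the step we write C3-C9 at 1.49 Å in the path's last minimum and C9-C1 at 1.40 Å at the path's product end, with C3-C4 measuring 1.54 Å at the path's product end for the new bond. The picture at the saddle point carries C3-C9 of length 1.35 Å at the saddle point and C9-C1 at 1.46 Å at the saddle. Beside them goes the forming bond, C3-C4 at 2.33 Å in the transition state.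

The guess of 2.31 Å for C3-C4 was 0.02 Å too short. The potential stands in for ωB97M-V/def2-TZVPD.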